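`C[C@H:4]([C:6]#N)[CH2:2][CH:9]=O`

Let us start with the bonds. C4-C6 breaks, C2-C9 breaks, and C9-C6 forms. We draw the reactant `C[C@H:4]([C:6]#N)[CH2:2][CH:9]=O` on the left. C4 bears a methyl group, the cyano carbon C6 and the methylene carbon C2, and C2 in turn is joined to the aldehyde carbon C9. On the right stand the two products, `C[CH:4]=[CH2:2]` and `N#[C:6][CH:9]=O`. The cyano group leaves C4, the formyl group leaves C2, and these two groups end up joined to each other through C6 and C9. What remains of the chain is propene, where C4-C2 rises to a double bond.

Now we look at the reacting atoms: C4, C6, C9 and C2. At the saddle point they form a ring of four atoms. The saddle point and the minima on both sides were optimised at B3LYP-D3(BJ)/def2-SVP, and each further level is a single point on those structures.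

How high is the barrier of such an exchange, and how far does the number differ between the levels that we have? Before any energy goes on the board we fix the convention: unless something else is named, an energy here is an electronic energy at B3LYP-D3(BJ)/def2-SVP in the gas phase, and a barrier is counted from the minimum at the reactant end of the path.

For the climb to the saddle point the calculation finds a 77.3 kcal/mol barrier in electronic energy above the minimum at the reactant end of the path at B3LYP-D3(BJ)/def2-SVP in the gas phase. Across the whole step, from one end of the path to the other, we write down a reaction energy in electronic energy between the minima at the two ends of the path at B3LYP-D3(BJ)/def2-SVP in the gas phase that comes to 30.8 kcal/mol.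

What does the dispersion term do here? We take it away, keep everything else, and obtain a 77.9 kcal/mol barrier in electronic energy above the minimum at the reactant end of the path at B3LYP/def2-SVP//B3LYP-D3(BJ)/def2-SVP in the gas phase. As for the term itself, at B3LYP-D3(BJ)/def2-SVP, in electronic energy, the D3(BJ) dispersion term moves the barrier, counted from the minimum at the reactant end of the path, by 0.6 kcal/mol, which counts as about the same. For the step as a whole this level yields a reaction energy in electronic energy between the minima at the two ends of the path at B3LYP/def2-SVP//B3LYP-D3(BJ)/def2-SVP in the gas phase that comes to 30.0 kcal/mol.

Next comes the remaining level on our board, with a 79.7 kcal/mol barrier in electronic energy above the minimum at the reactant end of the path at ωB97M-V/def2-TZVP//B3LYP-D3(BJ)/def2-SVP in the gas phase. Its value for the whole step is a reaction energy in electronic energy between the minima at the two ends of the path at ωB97M-V/def2-TZVP//B3LYP-D3(BJ)/def2-SVP in the gas phase that comes to 31.7 kcal/mol. Set against the level of the geometry, going from B3LYP-D3(BJ)/def2-SVP to ωB97M-V/def2-TZVP//B3LYP-D3(BJ)/def2-SVP, in electronic energy in the gas phase, raises the barrier, counted from the minimum at the reactant end of the path, by 2.4 kcal/mol.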